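The groups on the reacting atoms can be read from the drawing: `[CH:7]#[N+:3][S-:8].CCO[CH:2]=[C:5](C)C>>CCO[C@H:2]1[CH:7]=[N:3][S:8][C:5]1(C)C`. C2 bears an ethoxy group and one hydrogen, and C5 bears two methyl groups. C7 is the terminal carbon of the other partner and carries one hydrogen, S8 is its terminal sulfur with a formal negative charge, and N3 stands between them with a formal positive charge. As drawn, from left to right, this step is a 1,3-dipolar cycloaddition of a nitrile sulfide to an alkene. C7-C2 forms, S8-C5 forms, and C2-C5 drops to a single bond. The product is drawn with a five-membered ring containing one nitrogen and one sulfur, and its carbon-nitrogen bond is drawn double.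

From the structures one would expect the alkene to be electron rich, with its highest occupied orbital concentrated on C5. The forecaster took the nitrile sulfide to be an electrophilic dipole, but mistakenly put the larger coefficient of its lowest unoccupied orbital on sulfur; in a nitrile sulfide it lies on carbon, and sulfur is the nucleophilic end. From that mistaken premise, the forecaster reasoned that S8 bonding to C5 and C7 bonding to C2 would be the matched pairing, which should keep the barrier down. The two methyl groups on C5 should work against this supposed match, and a trisubstituted alkene should add more slowly. The forecaster judged the barrier by weighing the one against the other. The forecaster reasoned that the nitrile sulfide would be a high-energy dipole with a weak nitrogen-sulfur pi system. Trading two pi bonds for two sigma bonds should release energy. The forecaster thought the weak carbon-sulfur bond would temper this release, but it expected the step to run downhill.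

For the energies that follow, unless something else is named, an energy here is an electronic energy at ωB97M-V/def2-TZVP on geometries from B3LYP-D3(BJ)/def2-SVP in the gas phase, and a barrier is counted from the separated molecules. The calculation gives a 15.3 kcal/mol barrier in electronic energy above the separated molecules at ωB97M-V/def2-TZVP//B3LYP-D3(BJ)/def2-SVP in the gas phase. The blind forecast of 13.0 kcal/mol for the barrier in electronic energy above the separated molecules at ωB97M-V/def2-TZVP//B3LYP-D3(BJ)/def2-SVP in the gas phase came out 2.3 kcal/mol too low.

The same saddle point can be taken through other levels. With the saddle point and the minima on both sides kept as optimised at B3LYP-D3(BJ)/def2-SVP, the barrier in electronic energy above the separated molecules in the gas phase comes to 9.9 kcal/mol at B3LYP-D3(BJ)/def2-SVP, 12.2 kcal/mol at B3LYP-D3(BJ)/def2-TZVP, 16.4 kcal/mol at M06-2X/def2-TZVP, 9.5 kcal/mol at PBE0-D3(BJ)/def2-SVP and 15.3 kcal/mol at ωB97M-V/def2-TZVP. Each value can be read against the level of the geometry. Going from B3LYP-D3(BJ)/def2-SVP to B3LYP-D3(BJ)/def2-TZVP//B3LYP-D3(BJ)/def2-SVP, in electronic energy in the gas phase, raises the barrier, counted from the separated molecules, by 2.3 kcal/mol. Likewise, going from B3LYP-D3(BJ)/def2-SVP to M06-2X/def2-TZVP//B3LYP-D3(BJ)/def2-SVP, in electronic energy in the gas phase, raises the barrier, counted from the separated molecules, by 6.5 kcal/mol. In the third comparison, going from B3LYP-D3(BJ)/def2-SVP to PBE0-D3(BJ)/def2-SVP//B3LYP-D3(BJ)/def2-SVP, in electronic energy in the gas phase, moves the barrier, counted from the separated molecules, by 0.4 kcal/mol, which counts as about the same.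

Continuum solvent enters last. Going from the gas phase to a conductor-like polarizable continuum model of acetonitrile at B3LYP-D3(BJ)/def2-SVP, in electronic energy, raises the barrier, counted from the separated molecules, by 1.6 kcal/mol; likewise, going from the gas phase to the SMD (solvation model based on density) continuum model of acetonitrile at B3LYP-D3(BJ)/def2-SVP, in electronic energy, raises the barrier, counted from the separated molecules, by 1.6 kcal/mol. For the other solvent, going from the gas phase to a conductor-like polarizable continuum model of toluene at B3LYP-D3(BJ)/def2-SVP, in electronic energy, moves the barrier, counted from the separated molecules, by 0.9 kcal/mol, which counts as about the same; with its second model, going from the gas phase to the SMD (solvation model based on density) continuum model of toluene at B3LYP-D3(BJ)/def2-SVP, in electronic energy, raises the barrier, counted from the separated molecules, by 1.4 kcal/mol.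

The step ends in the ring. It has a reaction energy of -30.8 kcal/mol in electronic energy between the minima at the two ends of the path at B3LYP-D3(BJ)/def2-SVP in the gas phase. It has a reaction energy of -40.3 kcal/mol in electronic energy between the minima at the two ends of the path at ωB97M-V/def2-TZVP//B3LYP-D3(BJ)/def2-SVP in the gas phase. It also has a reaction energy of -49.3 kcal/mol in electronic energy between the separate, relaxed molecules of the two sides at ωB97M-V/def2-TZVP//B3LYP-D3(BJ)/def2-SVP in the gas phase. The blind forecast of -42.0 kcal/mol for the reaction energy in electronic energy between the separate, relaxed molecules of the two sides at ωB97M-V/def2-TZVP//B3LYP-D3(BJ)/def2-SVP in the gas phase came out 7.3 kcal/mol too high.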